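`O=[C:7]=[C:2](OC(F)(F)F)/[CH:9]=[CH:8]\[CH:3]=[CH2:6]`

C7-C6 is the bond to ask about in `O=[C:7]=[C:2](OC(F)(F)F)/[CH:9]=[CH:8]\[CH:3]=[CH2:6]>>O=[C:7]1[CH2:6][CH:3]=[CH:8][CH:9]=[C:2]1OC(F)(F)F`: does it have to be made, and which bonds have to be broken on the way to the product?

As drawn, from left to right, this step is a six-electron ring closure of a dienylketene to a cyclohexa-2,4-dienone.

What stands on the left? One open-chain molecule, with a ketene at one end, centred on C7, and a methylene carbon, C6, at the other end. The double bond C9-C8 in the middle of the chain is drawn cis.

What stands on the right? One molecule again, with the same atoms: a six-membered carbon ring that carries a ketone. C7 is now the carbonyl carbon of that ketone, and C6 is a methylene group of the ring.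

Which bonds are new, and which are gone? C7-C6 forms, and it closes the ring. It is the one new bond, and no bond breaks outright.

What becomes of the double bonds of the chain? C7-C2 drops to a single bond, C9-C8 drops to a single bond, and C3-C6 drops to a single bond. C2-C9 rises to a double bond, and C8-C3 rises to a double bond.

What sits at the reacting atoms? C7 bears the oxygen. C6 bears hydrogens alone. The trifluoromethoxy group stands on C2, the carbon that shares its double bond with C7 on the left and with C9 on the right.

A reaction energy here is the product side's energy less the reactant side's, taken between the reactant and the product, each at its lowest located minimum; in this class one molecule becomes another; the level is B3LYP-D3(BJ)/def2-SVP in the gas phase, for geometries and harmonic frequencies too. For this step the calculation gives a reaction energy of -34.2 kcal/mol in electronic energy and of -32.6 kcal/mol with zero-point energy: its correction is +1.6 kcal/mol. Zero-point energy is what vibrations hold even at absolute zero; no molecule is gained or lost here, so the correction reflects stiffer or softer vibrations, not more or fewer of them.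

Leaving the class aside and counting all 14,077 computed steps in which one molecule becomes another, none larger than 26 non-hydrogen atoms, the corrections centre on a median of 0.0 kcal/mol, with four in five between -0.9 kcal/mol and +1.8 kcal/mol; so a step of no known class is estimated by its electronic reaction energy unchanged, with 1.8 kcal/mol as the margin.

Set apart as this class, 127 counted steps show a median correction of +1.8 kcal/mol, with +1.6 kcal/mol to +2.3 kcal/mol for four in five; this step lies at the lower end of that range. For a further step of the class: add 1.8 kcal/mol to its electronic reaction energy to obtain the one with zero-point energy; margin 0.5 kcal/mol, that range's farthest reach from its median; it is the correction's spread that the margin measures: how accurate the reaction energy is at this level is another matter.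

Worked on this step, the rule by the count of molecules keeps -34.2 kcal/mol; computed: -32.6 kcal/mol; 1.6 kcal/mol apart, inside the count's margin of 1.8 kcal/mol. Worked with the class's median, -34.2 kcal/mol plus 1.8 kcal/mol comes to -32.4 kcal/mol, 0.2 kcal/mol from the computed -32.6 kcal/mol, inside the class's margin of 0.5 kcal/mol; the nearer estimate is the class's.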